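Note to self, for rereading: the forecaster had the two drawn structures and the list of changing bonds to work from, and it had no number of the calculation at all. The step as drawn is `C/[N:7]=[C:8](N)/[C:4](C)=[C:3](/C)N>>C[N:7]1[C:8](N)=[C:4](C)[C:3]1(C)N`. Reading the left side along the chain: N7 carries a methyl group and is double-bonded to C8, C8 carries an amino group and is singly bonded to C4, C4 carries a methyl group and is double-bonded to C3, and C3 carries a methyl group and an amino group. On the right side the chain has closed on itself, and the drawn molecule has a four-membered ring made of N7, C8, C4 and C3. So C3-N7 forms, C4-C3 drops to a single bond, C8-C4 rises to a double bond and C8-N7 drops to a single bond.

The forecaster reasoned that this is a four-electron electrocyclic ring closure. It thought the closed four-membered ring would come at a heavy cost against the open conjugated chain. The step should therefore be clearly uphill, and the barrier should pay for that small ring. The forecaster argued that the amino groups on C8 and C3 would only soften this. The amino group on C8 should push electron density toward N7, and the amino group on C3 should support positive character at C3. The forecaster concluded that the new bond could form with partial zwitterionic character, which would take the barrier somewhat below that of a bare hydrocarbon chain. From the uphill step the forecaster inferred a late transition state, one that should look more like the closed ring than the open chain. The forming C3-N7 contact should then be relatively short for a pericyclic closure.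

What follows is electronic energy at M06-2X/def2-TZVP on geometries from B3LYP-D3(BJ)/def2-SVP in the gas phase wherever nothing else is named, with each barrier counted from the minimum at the reactant end of the path. Start with the energy cost of the ring itself, where the calculation finds a reaction energy in electronic energy between the minima at the two ends of the path at M06-2X/def2-TZVP//B3LYP-D3(BJ)/def2-SVP in the gas phase that comes to 24.5 kcal/mol. As for the course of the closure, the path has a single stage. How high is the climb? The barrier in electronic energy above the minimum at the reactant end of the path in the gas phase, always with the saddle point and the minima on both sides as optimised at B3LYP-D3(BJ)/def2-SVP, comes to 46.5 kcal/mol at B3LYP-D3(BJ)/def2-SVP, 46.3 kcal/mol at ωB97M-V/def2-TZVP and 48.8 kcal/mol at M06-2X/def2-TZVP. The blind forecast of 38.0 kcal/mol for the barrier in electronic energy above the minimum at the reactant end of the path at M06-2X/def2-TZVP//B3LYP-D3(BJ)/def2-SVP in the gas phase came out 10.8 kcal/mol too low.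

Next comes the geometry of the new bond. Two distances frame it: C3-N7 at 1.56 Å at the product end of the path and C3-N7 at 2.19 Å at the transition state. The forecast of 2.05 Å for C3-N7 came out 0.14 Å too short, which counts as a hit.

A note on the measures for the rest: bond orders are Wiberg bond orders in the IAO basis and charges are IAO charges, at B3LYP-D3(BJ)/def2-SVP. Around the ring the optimised geometry carries a bond order of 0.33 for C3-N7 at the transition state and a bond order of 1.37 for C8-C4. The other two bonds carry a bond order of 1.15 for C4-C3 and a bond order of 1.36 for C8-N7. Charges come next, for the atoms of the new bond. C3 has a charge of 0.16 e on C3 at the reactant end of the path and a charge of 0.28 e on C3 at the transition state. N7 has a charge of -0.40 e on N7 at the reactant end of the path and a charge of -0.42 e on N7 at the transition state. The remaining question is where the saddle point stands along the path. C3-N7 has covered 35% of the way to its product bond order. The blind forecast that the transition state would be late does not hold: the saddle point is early.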